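The drawing `[N-:2]=[N+:9]=[O:7].C[C:3](CC#N)=[CH2:1]>>C[C@@:3]1(CC#N)[O:7][N:9]=[N:2][CH2:1]1` puts two groups on one alkene carbon: C3 bears a methyl group and a cyanomethyl group, while C1, its partner in the double bond, is a methylene end. As drawn, from left to right, this step is a 1,3-dipolar cycloaddition of nitrous oxide to an alkene. Nitrous oxide is a chain of three atoms, with a negative formal charge on the terminal N2, a positive formal charge on the central N9, and O7 at the other end; none of the three bears a substituent. In the alkene, the cyano group stands on the methylene attached to C3. The right side holds one uncharged molecule, `C[C@@:3]1(CC#N)[O:7][N:9]=[N:2][CH2:1]1`, a five-membered ring of C3, O7, N9, N2 and C1 whose two nitrogens are joined by a double bond. O7-C3 forms and N2-C1 forms. O7-N9 drops to a single bond, and C3-C1 drops to a single bond. C3 now carries O7, C1, the methyl group and the cyanomethyl group, and is drawn as a stereocentre. By reaction energy is meant the difference between the separate, relaxed molecules of the two sides; the comparison is of electronic energies in the gas phase; both levels are run on one set of geometries, from B3LYP-D3(BJ)/def2-SVP. The reaction energy of this step is -8.9 kcal/mol at B3LYP-D3(BJ)/def2-SVP, -5.0 kcal/mol at B3LYP-D3(BJ)/def2-TZVP: a shift of +3.9 kcal/mol. In this class, with 284 steps counted, the same change of level shifts the reaction energy by +4.0 kcal/mol in the median, by +3.4 kcal/mol to +4.7 kcal/mol in eight of ten; among those counted, this step lies inside that span. On a further step of the class, add 4.0 kcal/mol to the value at B3LYP-D3(BJ)/def2-SVP, and the result estimates that step's reaction energy at B3LYP-D3(BJ)/def2-TZVP, allowing 0.7 kcal/mol, as far as that span reaches from the median; the margin tells how well the one level can stand in for the other in this class, not how accurate either is. For this step the rule yields -8.9 kcal/mol plus 4.0 kcal/mol, that is -4.9 kcal/mol; at B3LYP-D3(BJ)/def2-TZVP the calculation gives -5.0 kcal/mol; the difference, 0.1 kcal/mol, is inside the margin; without the median shift the two values lie 3.9 kcal/mol apart.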